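Let us start with what you can read off the drawing, `[H]/N=[C:4](/N)[N:2](N)C[CH:9]=[O:7]>>[H]/N=[C:4](/N)[O:7][C@H:9]1C[N:2]1N`. In the reactant `[H]/N=[C:4](/N)[N:2](N)C[CH:9]=[O:7]`, N2 carries three things: an amino group, the amidine carbon C4, and a methylene group that leads on to the aldehyde carbon C9. C4 itself holds an imine nitrogen and an amino group besides N2. C9 is doubly bonded to O7 and bears one hydrogen.

What has to happen to reach `[H]/N=[C:4](/N)[O:7][C@H:9]1C[N:2]1N`? Look at the product: N2, the methylene carbon and C9 now make up a three-membered ring, and the amidine carbon hangs on oxygen. So N2-C9 forms and C4-O7 forms, while N2-C4 breaks. The bond C9-O7 drops to a single bond. The amidine group, in plain words, is handed from nitrogen to oxygen, and N2 takes hold of the former aldehyde carbon in the same step.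

Which atoms are in play at the saddle point? N2, C4, O7 and C9, and there the reacting atoms form a ring of four atoms. The saddle point and the minima on both sides of it were optimised at B3LYP-D3(BJ)/def2-SVP in the gas phase. Every other level you will hear about is a single point on those geometries.

Now the questions. How high is the climb for such an exchange of partners? And how far does the answer depend on the level you name with it? Before any energy, fix the convention: unless something else is named, an energy here is an electronic energy at B3LYP-D3(BJ)/def2-SVP in the gas phase, and a barrier is counted from the minimum at the reactant end of the path.

Take the shifts one at a time, starting with the dispersion term. Here at B3LYP-D3(BJ)/def2-SVP, in electronic energy, the D3(BJ) dispersion term moves the barrier, counted from the minimum at the reactant end of the path, by 0.2 kcal/mol, which counts as about the same.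

What does the next level in the row do? In the calculation, set against B3LYP-D3(BJ)/def2-SVP, M06-2X/def2-TZVP//B3LYP-D3(BJ)/def2-SVP lowers the barrier, counted from the minimum at the reactant end of the path, by 2.5 kcal/mol, both in electronic energy in the gas phase.

And the remaining one? For the same saddle point, set against B3LYP-D3(BJ)/def2-SVP, ωB97M-V/def2-TZVP//B3LYP-D3(BJ)/def2-SVP lowers the barrier, counted from the minimum at the reactant end of the path, by 1.5 kcal/mol, both in electronic energy in the gas phase.

With the shifts in hand, you can look at the barriers themselves, in the same order of levels. Computed for this transfer, the barrier in electronic energy above the minimum at the reactant end of the path in the gas phase, always with the saddle point and the minima on both sides as optimised at B3LYP-D3(BJ)/def2-SVP, comes to 70.0 kcal/mol at B3LYP-D3(BJ)/def2-SVP, 70.2 kcal/mol at B3LYP/def2-SVP, 67.5 kcal/mol at M06-2X/def2-TZVP and 68.4 kcal/mol at ωB97M-V/def2-TZVP.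

One question is still open: where does the product end of the path lie? At the geometry's own level the two minima are separated by a reaction energy of 24.6 kcal/mol in electronic energy between the minima at the two ends of the path at B3LYP-D3(BJ)/def2-SVP in the gas phase. Leaving the dispersion term out, you get a reaction energy of 22.8 kcal/mol in electronic energy between the minima at the two ends of the path at B3LYP/def2-SVP//B3LYP-D3(BJ)/def2-SVP in the gas phase. The third level in our row yields a reaction energy of 16.8 kcal/mol in electronic energy between the minima at the two ends of the path at M06-2X/def2-TZVP//B3LYP-D3(BJ)/def2-SVP in the gas phase. The fourth closes the list with a reaction energy of 19.6 kcal/mol in electronic energy between the minima at the two ends of the path at ωB97M-V/def2-TZVP//B3LYP-D3(BJ)/def2-SVP in the gas phase.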